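`F/[CH:1]=[CH:7]/[O:9][CH2:6][CH:2]=[CH2:8]`

Start with the bonds. C1-C8 forms. O9-C6 breaks. Those are the two ends of the change, and the four bonds between them have to adjust. C7-O9 rises to a double bond. C6-C2 rises to a double bond. C1-C7 drops to a single bond. C2-C8 drops to a single bond.

I write the reactant with its labels, `F/[CH:1]=[CH:7]/[O:9][CH2:6][CH:2]=[CH2:8]`. The fluorine is on C1. C1 is joined to C7, C7 to O9, O9 to C6, C6 to C2, C2 to C8. That is a chain of six atoms with C1 and C8 at its ends. The product is `F[C@H:1]([CH2:8][CH:2]=[CH2:6])[CH:7]=[O:9]`. There C1 carries the fluorine, the new link to C8 and the aldehyde carbon C7. C6 has turned into a terminal methylene end.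

I move on to the saddle point. The reacting atoms form a ring of six there, and its shape is a boat. The geometry was found at B3LYP-D3(BJ)/def2-SVP. The minima on both sides were optimised at that level too.

Now I need energies, and a convention comes with them: energies are given in electronic energy at B3LYP-D3(BJ)/def2-SVP in the gas phase, unless something else is named, and a barrier is counted from the reactant at its lowest located minimum. How high is the climb at the geometry's own level? The optimised saddle point stands for a 28.8 kcal/mol barrier in electronic energy above the reactant at its lowest located minimum at B3LYP-D3(BJ)/def2-SVP in the gas phase. Where does the product end up? I note a reaction energy of -20.3 kcal/mol in electronic energy between the separate, relaxed molecules of the two sides at B3LYP-D3(BJ)/def2-SVP in the gas phase.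

What part does the dispersion term play in that barrier? Here, at B3LYP-D3(BJ)/def2-SVP, in electronic energy, the D3(BJ) dispersion term lowers the barrier, counted from the reactant at its lowest located minimum, by 2.4 kcal/mol. With the term left off I get a 31.1 kcal/mol barrier in electronic energy above the reactant at its lowest located minimum at B3LYP/def2-SVP//B3LYP-D3(BJ)/def2-SVP in the gas phase.

Next I change the basis set. On the same geometries I find a 29.0 kcal/mol barrier in electronic energy above the reactant at its lowest located minimum at B3LYP/6-31G(d)//B3LYP-D3(BJ)/def2-SVP in the gas phase. As for the shift, going from B3LYP-D3(BJ)/def2-SVP to B3LYP/6-31G(d)//B3LYP-D3(BJ)/def2-SVP, in electronic energy in the gas phase, moves the barrier, counted from the reactant at its lowest located minimum, by 0.2 kcal/mol, which counts as about the same.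

Two levels remain, again on the same geometries. What does each one say about this saddle point? I take them one by one. For one of them, going from B3LYP-D3(BJ)/def2-SVP to ωB97X-D/def2-TZVP//B3LYP-D3(BJ)/def2-SVP, in electronic energy in the gas phase, raises the barrier, counted from the reactant at its lowest located minimum, by 5.8 kcal/mol. Its product side comes with a reaction energy of -22.1 kcal/mol in electronic energy between the separate, relaxed molecules of the two sides at ωB97X-D/def2-TZVP//B3LYP-D3(BJ)/def2-SVP in the gas phase. The other has a reaction energy of -19.3 kcal/mol in electronic energy between the separate, relaxed molecules of the two sides at M06-2X/def2-TZVP//B3LYP-D3(BJ)/def2-SVP in the gas phase. For the climb it returns a 36.4 kcal/mol barrier in electronic energy above the reactant at its lowest located minimum at M06-2X/def2-TZVP//B3LYP-D3(BJ)/def2-SVP in the gas phase. Against the geometry's own level, going from B3LYP-D3(BJ)/def2-SVP to M06-2X/def2-TZVP//B3LYP-D3(BJ)/def2-SVP, in electronic energy in the gas phase, raises the barrier, counted from the reactant at its lowest located minimum, by 7.6 kcal/mol.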